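What sits at the reacting atoms? In `C=C1C[N:4](C)[CH2:5]O1>>C=C1C[N@@H+:4](C)[CH-:5]O1`, N4 carries a methyl group and is bonded to C5, which bears H5 and one further hydrogen and is also bonded to the ring oxygen. Sorted by what happens to the bonds, this step stands with steps that start from one molecule, from two public data sets, recomputed alike, in which likewise a hydrogen-nitrogen bond forms and a carbon-hydrogen bond breaks. Of a structure only the changing bonds, and which of them have an atom in common, decide on membership; 9 non-hydrogen atoms is the largest member's size.

What is the starting molecule as a whole? The reactant `C=C1CN(C)CO1` is a neutral five-membered ring of three carbons, one nitrogen and one oxygen. The oxygen's other neighbour is a ring carbon with an exocyclic double bond to a terminal methylene group, and one ring methylene group joins that carbon to the nitrogen.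

Which bonds change? H5 passes from C5 to N4, its direct neighbour. The C5-H5 bond breaks and the N4-H5 bond forms, and these two bonds have H5 in common.

What is new in the product? In `C=C1C[N@@H+:4](C)[CH-:5]O1`, N4 bears the former H5 and a formal positive charge, while C5 bears one hydrogen and a formal negative charge. The two formal charges stand on bonded atoms. With H5 on it, N4 has four different groups, and the drawing specifies its configuration.

Barriers from the minimum at the reactant end of the path, in electronic energy, in the gas phase, on geometries optimised at B3LYP-D3(BJ)/def2-SVP. At M06-2X/def2-TZVP this step's barrier is 81.6 kcal/mol, at ωB97M-V/def2-TZVP 81.4 kcal/mol: a move by -0.2 kcal/mol. Over 223 steps of the class, computed alike, that change has a median of -1.2 kcal/mol; its middle eight tenths run from -2.5 kcal/mol to 0.0 kcal/mol: this step lies inside that span. The class moves by -1.2 kcal/mol in the median, by less than its allowance; on a single step the median may help or not; for a next step of this class computed alike, add the class's median to its barrier at M06-2X/def2-TZVP and allow 1.3 kcal/mol either way for the barrier at ωB97M-V/def2-TZVP: in the class itself that held for eight of ten or more of the steps. On this step itself the barrier at M06-2X/def2-TZVP lies 0.2 kcal/mol from the one at ωB97M-V/def2-TZVP; the median added brings it to 80.4 kcal/mol, 1.0 kcal/mol away: within the allowance; here the barrier at M06-2X/def2-TZVP taken as it is lies nearer than the sum. This step is one of the 223 steps counted.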